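Start with what you can read off the structures in `COC(=O)[C:7]#[N+:3][S-:5].CC(C)(C)[C:4]#[CH:9]>>COC(=O)[c:7]1[n:3][s:5][c:4](C(C)(C)C)[cH:9]1`. One partner is a chain of three heavy atoms, C7, N3 and S5. C7 carries the methyl ester group, bonded through its carbonyl carbon, and a triple bond joins C7 to N3. N3 bears a formal plus charge. S5 bears a formal minus charge and is bonded to N3 alone. The other partner has a triple bond between C4 and C9. C4 carries the tert-butyl group, joined through its quaternary carbon, and C9 carries a hydrogen.

Which end of one partner meets which end of the other? Read the product. S5 is bonded to C4, the carbon with the tert-butyl group, and C7 is bonded to C9, the carbon with the hydrogen. You therefore find C9 between the two carbons that bear the substituents.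

What does the product look like as a whole? It has a five-membered ring holding one nitrogen and one sulfur, and these two are bonded to each other. The nitrogen-sulfur bond is drawn single on both sides. Does any atom leave? No: every atom of both partners stands in the product, and no hydrogen changes its carbon. The formal charges of the left-hand side are gone on the right. Two bonds form, C7-C9 and S5-C4, in the same step.

How high is the climb to the saddle point between these two sides?

Each number in a solvent rests on single points at the gas-phase geometries, in electronic energy at B3LYP-D3(BJ)/def2-SVP, and is set against the gas phase; the barrier is counted from the complex of the two partners; up to 0.5 kcal/mol counts as about the same. The calculation gives a barrier of 9.0 kcal/mol in the gas phase. C7 keeps its ester group in the product. Acetonitrile raises the barrier by 0.7 kcal/mol in the conductor-like model and raises it by 1.1 kcal/mol in SMD. C4 keeps its tert-butyl group, and C9 keeps its hydrogen. Toluene raises the barrier by 0.4 kcal/mol in the conductor-like model and raises it by 0.8 kcal/mol in SMD: the first counts as about the same as in the gas phase. Acetonitrile and toluene leave the barrier about where the other does, 0.3 kcal/mol apart, both in the conductor-like model. Charges are IAO charges. The labelled atoms are C7 with the ester group, the nitrogen N3, the sulfur S5, C4 with the tert-butyl group and C9 with the hydrogen; at them C7-C9 and S5-C4 form, and C7-N3 and C9-C4, triple as drawn in the partners, become ring bonds. The labelled atoms bear about as much charge, whatever its sign, at the transition state as at the reactant end of the path. Take 100 steps computed alike whose labelled atoms bear about as much charge, signs aside, at the transition state: acetonitrile in the conductor-like model lowers the barrier in 46 of them, leaves it about the same in 36 and raises it in 18; this step is among the 18 with the higher barrier; in SMD acetonitrile raises this step's barrier.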